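The step is drawn as `COC(=O)[c:5]1oc(=O)[cH:8][cH:7][cH:6]1.CC(=O)[C:9]#[CH:3]>>COC(=O)[C@@:5]12OC(=O)[C@@H:8]([CH:7]=[CH:6]1)[C:9](C(C)=O)=[CH:3]2`, with a methyl ester group on C5 of the ring and an acetyl group on C9 of the alkyne. The step drawn here, read from left to right, is a Diels-Alder reaction of a 2-pyrone with an alkyne. The pyrone is a six-membered unsaturated lactone. Its ring oxygen joins C5 to the lactone carbonyl carbon, and that carbonyl carbon is bonded to C8. The carbons C5, C6, C7 and C8 run in a row, and C6, C7 and C8 each carry one hydrogen, while C5 carries none. The partner is a terminal alkyne, with one hydrogen on C3. Two bonds form on the product side: C8-C9 forms, joining the ring carbon next to the lactone carbonyl to the acetyl-bearing alkyne carbon, and C5-C3 forms, joining the ester-bearing ring carbon to the terminal alkyne carbon. No pair of atoms bonded on the left is unbonded on the right. C9-C3 is a triple bond in the alkyne and a double bond in the product. C6-C5 drops to a single bond, C8-C7 drops to a single bond, and C7-C6 rises to a double bond. The product is a bridged bicyclic lactone in which three two-atom bridges join two bridgehead carbons. C5 and C8 are these bridgeheads: one bridge is the ring oxygen with the lactone carbonyl carbon, one is C6 with C7, and one is C3 with C9. In the product, C5 bears the ester group, the ring oxygen, C6 and C3, and C8 bears a hydrogen, the lactone carbonyl carbon, C7 and C9. Both bridgeheads are drawn as stereocentres. All energies are electronic energies in the gas phase; both levels are run on one set of geometries, from B3LYP-D3(BJ)/def2-SVP; reaction energies are differences between the separate, relaxed molecules of the two sides. From B3LYP-D3(BJ)/def2-SVP to B3LYP-D3(BJ)/def2-TZVP this step's reaction energy goes from -38.2 kcal/mol to -31.0 kcal/mol; that is a shift of +7.2 kcal/mol. For this class (389 counted steps), the shift has a median of +7.0 kcal/mol, eight of ten from +6.3 kcal/mol to +8.0 kcal/mol; this step, one of those counted, lies inside that span. For a further step in this class, its reaction energy at B3LYP-D3(BJ)/def2-SVP plus 7.0 kcal/mol stands for the one at B3LYP-D3(BJ)/def2-TZVP, with a margin of 1.0 kcal/mol, that span's farthest reach from its median; the margin is on the shift between the two levels alone, not on how accurate either level is. Applied to this step, the rule turns -38.2 kcal/mol into -31.2 kcal/mol (plus 7.0 kcal/mol), against -31.0 kcal/mol at B3LYP-D3(BJ)/def2-TZVP, 0.2 kcal/mol away, inside the margin. B3LYP-D3(BJ)/def2-TZVP puts this step's reaction energy too high: on the same geometries ωB97M-V/def2-TZVP gives -41.0 kcal/mol.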